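`C[N-:2][N+:7]#[C:6]C(F)(F)F.CNC(=O)[CH:5]=[CH2:1]>>CNC(=O)[C@@H:5]1[N:2](C)[N:7]=[C:6](C(F)(F)F)[CH2:1]1`

`C[N-:2][N+:7]#[C:6]C(F)(F)F.C[CH:5]=[CH2:1]>>C[N:2]1[N:7]=[C:6](C(F)(F)F)[CH2:1][C@@H:5]1C`

The two reactions drawn here belong to one class: read from left to right, each is a 1,3-dipolar cycloaddition of a nitrile imine to an alkene.

One change separates the two drawings: the methylcarbamoyl member carries a methylcarbamoyl group on C5, and the methyl member carries a methyl group on that atom. Both members start from the same nitrile imine: N2 bears a methyl group and the formal negative charge, N7 bears the formal positive charge, and C6, triply bonded to N7, bears a trifluoromethyl group. The other reactant is a terminal alkene with a C1-C5 double bond, C1 being the methylene end. In the methylcarbamoyl member, C5 is joined to a carbonyl carbon, and the amide nitrogen on that carbonyl carries a methyl group. Two bonds form, C6-C1 and N2-C5, and no bond breaks as drawn. C1-C5 drops to a single bond. C6-N7 is drawn as a double bond in the product. The changed group sits directly on C5, an atom that gains a bond. Each product is a five-membered ring running N2, N7, C6, C1, C5 and back to N2. It has the methyl group on N2, the trifluoromethyl group on C6 and the changed group on C5, a stereocentre drawn with one configuration.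

Every barrier below is an electronic energy in the gas phase; either member's barrier starts from the separated molecules; both levels are asked on one set of geometries, optimised at B3LYP-D3(BJ)/def2-SVP; which barrier is the lower is said only for gaps over 1.0 kcal/mol.

At M06-2X/def2-TZVP the calculation gives 3.9 kcal/mol for the methylcarbamoyl member and 7.9 kcal/mol for the methyl member; the methylcarbamoyl member's is the lower by 4.0 kcal/mol.

At ωB97M-V/def2-TZVP the barrier is 2.8 kcal/mol for the methylcarbamoyl member and 6.5 kcal/mol for the methyl member; the methylcarbamoyl member's is the lower by 3.7 kcal/mol.

The change from M06-2X/def2-TZVP to ωB97M-V/def2-TZVP moves the methylcarbamoyl member's barrier by -1.1 kcal/mol and the methyl member's by -1.4 kcal/mol; taken as the methyl member's barrier less the methylcarbamoyl member's, the gap is +4.0 kcal/mol at M06-2X/def2-TZVP and +3.7 kcal/mol at ωB97M-V/def2-TZVP, a move of 0.3 kcal/mol.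

Over 115 counted pairs, made of 134 reactions of this class, the median size of a barrier's move is 1.4 kcal/mol, that of a gap's move 0.2 kcal/mol; 0.4 kcal/mol or less holds for eight of ten gaps; 83 of the pairs have a gap that is called at M06-2X/def2-TZVP: at ωB97M-V/def2-TZVP the order is kept in 81 of these, turned round in none and too close to call in 2; this pair is among those counted.

Where a further pair of the class comes in, what the gap is at M06-2X/def2-TZVP serves as the estimate at ωB97M-V/def2-TZVP, and 0.4 kcal/mol is what eight of ten keep within; a barrier by itself moves by 1.4 kcal/mol in the median, at least twice as far as a gap (0.2 kcal/mol); how true either level is lies outside these numbers.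

The gap of this pair moves by 0.3 kcal/mol, which lies within the 0.4 kcal/mol of eight in ten; the methylcarbamoyl member has the lower barrier at M06-2X/def2-TZVP and at ωB97M-V/def2-TZVP alike: the order holds.

How often such an estimate holds was counted on some computed cases of the class; for further cases it may hold less often.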